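I start with what is drawn. One partner is `COc1ccc([CH:8]=[N+:7]=[N-:6])cc1`. Its diazo carbon C8 bears one hydrogen and a phenyl ring with a methoxy group in the para position. C8 is joined to N7, and N7 to the terminal N6. The other partner is `CS[CH:1]=[CH2:4]`. Its C1 bears the methylthio group, and C4 is a plain methylene end. The product is `COc1ccc([C@@H:8]2[N:7]=[N:6][C@H:1](SC)[CH2:4]2)cc1`. C8-C4 forms. N6-C1 forms. That closes a ring of five atoms, with the anisyl group and the methylthio group on the two carbons next to the nitrogens.

How high is the climb? The forecaster reasoned that additions of a diazo unit to a simple alkene should cost little. It thought that the pairing of these two partners would keep the orbital gap small. The forecaster argued that the aryl ring stabilises the diazo carbon, and that giving this up should push the barrier upward somewhat. For the energy of reaction, the forecaster reasoned that trading two pi bonds for two sigma bonds would release a great deal. It thought that the lost conjugation with the anisyl ring and the closing of the small ring would temper that release.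

Now I need a convention, and I fix it once: barriers are counted from the separated molecules; unless something else is named they are given in electronic energy, in the gas phase, at ωB97M-V/def2-TZVP//B3LYP-D3(BJ)/def2-SVP. On that footing the saddle point shows a barrier in electronic energy above the separated molecules at ωB97M-V/def2-TZVP//B3LYP-D3(BJ)/def2-SVP in the gas phase that comes to 13.8 kcal/mol. The blind forecast of 16.0 kcal/mol for the barrier in electronic energy above the separated molecules at ωB97M-V/def2-TZVP//B3LYP-D3(BJ)/def2-SVP in the gas phase was 2.2 kcal/mol too high. The product side comes with a reaction energy of -37.6 kcal/mol in electronic energy between the separate, relaxed molecules of the two sides at ωB97M-V/def2-TZVP//B3LYP-D3(BJ)/def2-SVP in the gas phase. On the energy of reaction, the blind forecast of -32.0 kcal/mol for the reaction energy in electronic energy between the separate, relaxed molecules of the two sides at ωB97M-V/def2-TZVP//B3LYP-D3(BJ)/def2-SVP in the gas phase was 5.6 kcal/mol too high.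

That is one number for the barrier. I go on through the kinds of energy. Zero-point energy is the vibrational energy that a molecule keeps even in its lowest state. With it I get a barrier in electronic energy with zero-point energy above the separated molecules at ωB97M-V/def2-TZVP//B3LYP-D3(BJ)/def2-SVP in the gas phase that comes to 15.4 kcal/mol. The next kind is enthalpy, and here I find a barrier in enthalpy above the separated molecules at ωB97M-V/def2-TZVP//B3LYP-D3(BJ)/def2-SVP in the gas phase that comes to 14.7 kcal/mol. Then free energy, where the same saddle point has a barrier in free energy (harmonic, 1 atm) above the separated molecules at ωB97M-V/def2-TZVP//B3LYP-D3(BJ)/def2-SVP in the gas phase that comes to 28.5 kcal/mol. I change the treatment of the low modes and obtain a barrier in free energy (low modes after Grimme, 1 atm) above the separated molecules at ωB97M-V/def2-TZVP//B3LYP-D3(BJ)/def2-SVP in the gas phase that comes to 29.2 kcal/mol. I change the standard state as well and arrive at a barrier in free energy (low modes after Grimme, 1 M) above the separated molecules at ωB97M-V/def2-TZVP//B3LYP-D3(BJ)/def2-SVP in the gas phase that comes to 27.3 kcal/mol.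

From where else can I count? I move the zero, and the same saddle point then has a barrier in electronic energy above the complex of the two partners at ωB97M-V/def2-TZVP//B3LYP-D3(BJ)/def2-SVP in the gas phase that comes to 19.1 kcal/mol. In free energy the same zero yields a barrier in free energy (harmonic, 1 atm) above the complex of the two partners at ωB97M-V/def2-TZVP//B3LYP-D3(BJ)/def2-SVP in the gas phase that comes to 22.9 kcal/mol.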